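In `Cl[C:6]#[N+:9][O-:1].CC(C)C(=O)[CH:8]=[CH2:2]>>CC(C)C(=O)[C@@H:8]1[O:1][N:9]=[C:6](Cl)[CH2:2]1`, a chlorine atom sits on C6 and an oxygen atom, O1, on N9, while C8 carries a hydrogen and the carbonyl group of a ketone whose other side is an isopropyl group, and C2, the end of the double bond, carries two hydrogens. As drawn, from left to right, this step is a 1,3-dipolar cycloaddition of a nitrile oxide to an alkene. On the left stand two molecules. `[O-:1][N+:9]#[C:6]Cl` is the nitrile oxide: a chain of chlorine, C6, N9 and O1, with C6-N9 drawn as a triple bond, a formal positive charge on N9 and a formal negative charge on O1. `[CH2:2]=[CH:8]C(=O)C(C)C` is the alkene, a ketone in which C8 and C2 are joined by a double bond. On the right stands one molecule, `CC(C)C(=O)[C@H:8]1[CH2:2][C:6](Cl)=[N:9][O:1]1`, a neutral five-membered ring in which oxygen and nitrogen are neighbours. Two bonds are new there: C6-C2 forms between the carbon of the nitrile oxide and the methylene end of the alkene, and O1-C8 forms between the oxygen and the carbon that bears the carbonyl group. No bond is drawn as broken. C2-C8 drops to a single bond, and C6-N9 is a double bond on the product side, with no formal charge left on N9 or O1. C8 is drawn as a stereocentre of one configuration. The geometries come from B3LYP-D3(BJ)/def2-SVP and stay the same at both levels; each reaction energy is taken between the separate, relaxed molecules of the two sides; the energies are electronic, in the gas phase. The reaction energy of this step is -53.7 kcal/mol at B3LYP-D3(BJ)/def2-SVP, -61.1 kcal/mol at ωB97M-V/def2-TZVP; that is a shift of -7.4 kcal/mol. Among the 1,539 steps counted for this class, shifts run from -9.6 kcal/mol to -5.8 kcal/mol in eight cases of ten, with a median of -7.2 kcal/mol; among those counted, this step lies inside that span. As to a further step of the class, take 7.2 kcal/mol off the value at B3LYP-D3(BJ)/def2-SVP, and the result estimates its reaction energy at ωB97M-V/def2-TZVP, usually to within 2.4 kcal/mol, that span's farthest reach from its median; the margin tells how well the one level can stand in for the other in this class, not how accurate either is. For this step the rule yields -53.7 kcal/mol less 7.2 kcal/mol, that is -60.9 kcal/mol; the calculation at ωB97M-V/def2-TZVP has -61.1 kcal/mol, 0.2 kcal/mol away, inside the margin.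

How often such an estimate holds was counted on some computed cases of the class; for further cases it may hold less often.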